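The methoxycarbonyloxy member is drawn as `COC(=O)O[C@@H]1C[C@H:1]2[CH:4]=[N:5][C@@H:3]1[N:9]=[N:6]2>>COC(=O)O[C@@H]1C[CH:1]=[CH:4][N:5]=[CH:3]1.[N:6]#[N:9]`, and the hydrogen member as `C1C[C@H:3]2[N:9]=[N:6][C@@H:1]1[CH:4]=[N:5]2>>C1C[CH:3]=[N:5][CH:4]=[CH:1]1.[N:6]#[N:9]`. The pair shown is made of two reactions of a single class: each time, from left to right as drawn, a retro-Diels-Alder loss of dinitrogen from the bridged adduct of an azine and an alkene or allene.

Each reaction has one bridged molecule on its left-hand side, carrying a two-atom nitrogen bridge, and two molecules on its right-hand side: a six-membered ring and dinitrogen. The labels run alike in the two members. On the left-hand side, N9 and N6 span C3 and C1, while C4 and N5 form a second link between those two carbons, with a double bond joining C4 to N5. C1-N6 and C3-N9 break. N6 and N9 make up the dinitrogen of the right-hand side, where N6-N9 is drawn triple; on the left-hand side it is drawn double. In the ring, C1-C4 rises to a double bond, C3-N5 rises to a double bond, and N5-C4 drops to a single bond.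

The one changed group is the methoxycarbonyloxy group, and the hydrogen member has a hydrogen atom in its place. On both sides of the reaction, this group stands on an unlabelled ring carbon next to C3, and a ring methylene separates that carbon from C1. The group therefore sits on neither C3 nor C1: on the left-hand side its carbon is joined to a carbon bearing the nitrogen bridge, and on the right-hand side to the doubly bonded carbon C3.

Reaction energies are ranked with their signs, the more negative being the lower, and not ranked at 1.0 kcal/mol or less apart; only the medium changes; the reaction energies stay electronic and at B3LYP-D3(BJ)/def2-SVP; one definition serves both members: right-hand side less left-hand side, taken between the separate, relaxed molecules of the two sides; structures are not part of the comparison: reactants and products are the gas-phase ones in both media. Taken in the gas phase, the reaction energy is -31.3 kcal/mol in the methoxycarbonyloxy member's case and -30.2 kcal/mol in the hydrogen member's: the methoxycarbonyloxy member is lower in reaction energy by 1.1 kcal/mol. In a conductor-like polarizable continuum model of acetonitrile, -27.9 kcal/mol is computed as the reaction energy of the methoxycarbonyloxy member, -27.3 kcal/mol as that of the hydrogen member; with a difference of 0.6 kcal/mol no lower member is named. The difference, the hydrogen member's reaction energy less the methoxycarbonyloxy member's, is itself a reaction energy: that of a formal exchange, the hydrogen member's reaction run forwards and the methoxycarbonyloxy member's run backwards. The shifts from the gas phase to the conductor-like model of acetonitrile are +3.4 kcal/mol (the methoxycarbonyloxy member) and +2.9 kcal/mol (the hydrogen member); the difference between the two changes by 0.5 kcal/mol, from +1.1 kcal/mol to +0.6 kcal/mol. The count for this class covers 416 pairs built from 385 reactions: 0.3 kcal/mol is the median size of a difference's change, 2.4 kcal/mol that of a reaction energy's shift; in eight pairs out of ten the change is 0.7 kcal/mol or less; a lower member can be named in the gas phase in 191 pairs: in the conductor-like model of acetonitrile the same member is lower in 157, the other in none, and the call is too close in 34; this pair is one of the pairs counted for the class. Looking ahead to the next pair of this class, take the difference as it stands in the gas phase and use that value in the conductor-like model of acetonitrile: eight pairs out of ten stay within 0.7 kcal/mol; in 157 of the 191 ranked pairs the lower member stays the same; single reaction energies are shifted at least twice as much, 2.4 kcal/mol against 0.3 kcal/mol in the median; the 0.7 kcal/mol reflects how the differences scatter, not how accurate the continuum model is. Held against that rule, this pair's difference changes by 0.5 kcal/mol, within the rule's 0.7 kcal/mol; and a ranking is possible in the gas phase (the methoxycarbonyloxy member lower) but not in the conductor-like model of acetonitrile.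

How often such an estimate holds was counted on some computed cases of the class; for further cases it may hold less often.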